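Begin at the reactant end of the path, before any bond has started to change, and put the whole step in front of you: `C[C:9](=[O:2])[CH2:5][B:1](c1ccoc1)c1ccoc1>>C[C:9]([O:2][B:1](c1ccoc1)c1ccoc1)=[CH2:5]`. The step drawn here, read from left to right, is a 1,3-shift of boron from carbon to oxygen in an alpha-boryl ketone.

Now take the left-hand structure atom by atom. What does the carbonyl carbon C9 carry? It has three neighbours: a methyl group, the oxygen O2 through a double bond, and the methylene carbon C5 through a single bond. What sits on C5? You find two hydrogens, then C9, and then the boron atom B1. And what about B1 itself? It has three neighbours as well: C5 and two furan rings, each attached through a ring carbon. Look at one of those furan rings on its own: it has five atoms, four carbons and one oxygen. The attachment point is a carbon one atom removed from the ring oxygen, and the two rings are the same. At this end of the path O2 is bonded to C9 alone. Count along the chain from B1 and you meet C5, then C9, then O2.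

Now move to the right-hand structure. What is different there? B1-O2 forms. B1-C5 breaks. C5-C9 rises to a double bond. C9-O2 drops to a single bond. That makes four bonds that change in this one step, of which one is new and one is lost.

Which groups stay where they were? The methyl group stays on C9. The two hydrogens stay on C5, which is now a methylene end. Both furan rings stay on B1, whose third neighbour is now O2. O2 therefore stands between C9 and B1, with a single bond to each. Check the formal charges as well: no atom carries one, on either side of the arrow.

So you have two ends of a path, joined by one saddle point. How far have B1-O2 and B1-C5 come when the path reaches it?

How far a bond has come means the share that it has made of its change in Wiberg bond order between the path's two ends; energies are electronic, at B3LYP-D3(BJ)/def2-SVP, in the gas phase, counted from the minimum at the reactant end of the path. 16.9 kcal/mol up to the saddle point, -13.4 kcal/mol from end to end of the path. At the saddle point B1-O2 measures 1.57 Å (bond order 0.71) and B1-C5 measures 1.87 Å (bond order 0.57). On the mean the two forming and breaking bonds have come 50% of their way at the saddle point; the 59 steps of its class computed alike show a median of 52%, eight of ten between 49% and 54%: this step lies at the lower edge of that span, within a point of its end. Cut in two at their median reaction energy, -13.4 kcal/mol, these steps stand so: the more downhill half has its saddle points at a median of 51%, the other half at 52%: within a point of each other: in this class the two halves do not part; this step is of the more downhill half. Three classes computed alike, in the order of their median reaction energies, each with that median and with the median of how far the bonds have come at its saddle points: 633 steps of the kind a 1,3-dipolar cycloaddition of a sulfine (a thiocarbonyl oxide) to an alkyne: -56.9 kcal/mol, 30%; this step's own class, 59 steps: -13.4 kcal/mol, 52%; 76 steps of the kind a 1,3-dipolar cycloaddition of nitrous oxide to an alkene: +0.9 kcal/mol, 42%. Of every 100 steps of this step's class 51 have the bond in B1-O2's place further along at the saddle point, 0 the one in B1-C5's place, and in 49 the two are level or no call can be made; in this step B1-O2 is the further along. On a next step of this step's class allow for 3 points to either side of the class's median: eight of ten or more of its steps lie within that. At the more reliable ωB97M-V/def2-TZVP the median reaction energy for the 1,3-dipolar cycloaddition of a sulfine to an alkyne would be about -49 kcal/mol in place of -56.9 kcal/mol. At ωB97M-V/def2-TZVP the median reaction energy for the 1,3-dipolar cycloaddition of nitrous oxide to an alkene would be about -5 kcal/mol in place of +0.9 kcal/mol, so over half of the steps counted for it are downhill, not uphill.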